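The reactant `C[C@:7]1(c2ccc(C#N)cc2)[CH:5]=[CH:9][CH2:1][S:4]1(=O)=O` is a ring of five atoms. S4 carries two oxygens and is bonded to C7 and C1. C7 bears a methyl group and a phenyl ring with a cyano group in the para position, whereas C1 is a plain methylene end. C5 stands next to C7, C9 stands next to C1, and a double bond joins C5 to C9. With labels, the step is `C[C@:7]1(c2ccc(C#N)cc2)[CH:5]=[CH:9][CH2:1][S:4]1(=O)=O>>C/[C:7](c1ccc(C#N)cc1)=[CH:5]/[CH:9]=[CH2:1].O=[S:4]=O`. As drawn, from left to right, this step is a cheletropic loss of sulfur dioxide from a 3-sulfolene to a diene.

C7-S4 and C1-S4 break. C7-C5 rises to a double bond, C9-C1 rises to a double bond, and C5-C9 drops to a single bond. The forecaster reasoned that the aryl ring would stabilise radical or cationic character left on C7 by the breaking C7-S4. The barrier should therefore sit somewhat below that of a simple sulfolene. The forecaster reasoned that conjugation in the new diene and with the aryl ring would favour the reaction. The opening of the ring was thought to help as well. The reaction should therefore run downhill.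

An energy scale comes first: unless something else is named, an energy here is an electronic energy at ωB97M-V/def2-TZVP on geometries from B3LYP-D3(BJ)/def2-SVP in the gas phase, and a barrier is counted from the reactant at its lowest located minimum. The calculation gives a 32.3 kcal/mol barrier in electronic energy above the reactant at its lowest located minimum at ωB97M-V/def2-TZVP//B3LYP-D3(BJ)/def2-SVP in the gas phase. The blind forecast of 31.0 kcal/mol for the barrier in electronic energy above the reactant at its lowest located minimum at ωB97M-V/def2-TZVP//B3LYP-D3(BJ)/def2-SVP in the gas phase was 1.3 kcal/mol too low, which counts as a hit.

The path offers a starting point of its own, and from it the step shows a 32.0 kcal/mol barrier in electronic energy above the minimum at the reactant end of the path at ωB97M-V/def2-TZVP//B3LYP-D3(BJ)/def2-SVP in the gas phase.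

The geometries can stay fixed while the method changes: with the saddle point and the minima on both sides kept as optimised at B3LYP-D3(BJ)/def2-SVP, the barrier in electronic energy above the reactant at its lowest located minimum in the gas phase comes to 18.3 kcal/mol at B3LYP-D3(BJ)/def2-SVP, 19.9 kcal/mol at B3LYP/6-31G(d), 20.0 kcal/mol at B3LYP-D3(BJ)/6-31G(d) and 32.3 kcal/mol at ωB97M-V/def2-TZVP. A direct comparison with the geometry's own level comes next. Set against B3LYP-D3(BJ)/def2-SVP, B3LYP/6-31G(d)//B3LYP-D3(BJ)/def2-SVP raises the barrier, counted from the reactant at its lowest located minimum, by 1.6 kcal/mol, both in electronic energy in the gas phase. With dispersion added to the same small basis, set against B3LYP-D3(BJ)/def2-SVP, B3LYP-D3(BJ)/6-31G(d)//B3LYP-D3(BJ)/def2-SVP raises the barrier, counted from the reactant at its lowest located minimum, by 1.8 kcal/mol, both in electronic energy in the gas phase.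

Continuum media come last, with two models for each of two solvents. Going from the gas phase to a conductor-like polarizable continuum model of toluene at B3LYP-D3(BJ)/def2-SVP, in electronic energy, moves the barrier, counted from the reactant at its lowest located minimum, by 0.6 kcal/mol, which counts as about the same. With the second model, going from the gas phase to the SMD (solvation model based on density) continuum model of toluene at B3LYP-D3(BJ)/def2-SVP, in electronic energy, moves the barrier, counted from the reactant at its lowest located minimum, by 0.6 kcal/mol, which counts as about the same. For the other solvent, going from the gas phase to a conductor-like polarizable continuum model of acetonitrile at B3LYP-D3(BJ)/def2-SVP, in electronic energy, raises the barrier, counted from the reactant at its lowest located minimum, by 1.1 kcal/mol. Its second model completes the set: going from the gas phase to the SMD (solvation model based on density) continuum model of acetonitrile at B3LYP-D3(BJ)/def2-SVP, in electronic energy, raises the barrier, counted from the reactant at its lowest located minimum, by 1.3 kcal/mol.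

The last question is where the step leads. The path ends with a reaction energy of -1.3 kcal/mol in electronic energy between the minima at the two ends of the path at B3LYP-D3(BJ)/def2-SVP in the gas phase. It also carries a reaction energy of 10.2 kcal/mol in electronic energy between the minima at the two ends of the path at ωB97M-V/def2-TZVP//B3LYP-D3(BJ)/def2-SVP in the gas phase. The overall step comes to a reaction energy of 13.7 kcal/mol in electronic energy between the separate, relaxed molecules of the two sides at ωB97M-V/def2-TZVP//B3LYP-D3(BJ)/def2-SVP in the gas phase. The blind forecast of -6.0 kcal/mol for the reaction energy in electronic energy between the separate, relaxed molecules of the two sides at ωB97M-V/def2-TZVP//B3LYP-D3(BJ)/def2-SVP in the gas phase was 19.7 kcal/mol too low.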